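`COC(=O)[N:6]=[N+:3]=[N-:1].CNC(=O)[CH:5]=[CH2:7]>>CNC(=O)[C@@H:5]1[N:6](C(=O)OC)[N:3]=[N:1][CH2:7]1`

`COC(=O)[N:6]=[N+:3]=[N-:1].COC[CH:5]=[CH2:7]>>COC[C@@H:5]1[N:6](C(=O)OC)[N:3]=[N:1][CH2:7]1`

Read from left to right, both reactions drawn here are of one class: each is a 1,3-dipolar cycloaddition of an azide to an alkene.

The single change between the two structures is the group on C5: a methylcarbamoyl group in the methylcarbamoyl member, a methoxymethyl group in the methoxymethyl member. In the methylcarbamoyl member, the carbonyl carbon of an amide is bonded directly to C5, and the amide nitrogen bears one methyl group and one hydrogen. In the methoxymethyl member, a methylene carbon is bonded to C5, and an ether oxygen links that carbon to a methyl group. Everything else is common to both reactions. The azide is a chain of three nitrogens, N6, N3 and N1, drawn with a positive charge on N3 and a negative charge on N1; N6 carries a methoxycarbonyl group. The alkene is the double bond C5-C7, with C7 as its unsubstituted methylene end. In both reactions two bonds form, N6-C5 and N1-C7. N6-N3 drops to a single bond, and C5-C7 drops to a single bond. C5, the bearer of the changed group, is itself an atom that gains a bond. Each product is a ring of five atoms, C5, N6, N3, N1 and C7, with N3 and N1 joined by a double bond, the methoxycarbonyl group on N6 and the changed group on C5.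

Both levels are asked on one set of geometries, optimised at B3LYP-D3(BJ)/def2-SVP; a barrier means, for both members, the height above the separated molecules; gaps of 1.0 kcal/mol or less are left uncalled; the barriers are told in electronic energy, in the gas phase. At B3LYP-D3(BJ)/def2-SVP the calculation gives 9.0 kcal/mol for the methylcarbamoyl member and 10.6 kcal/mol for the methoxymethyl member, a gap of 1.6 kcal/mol with the methylcarbamoyl member as the lower. At B3LYP-D3(BJ)/def2-TZVP the barrier is 14.0 kcal/mol for the methylcarbamoyl member and 15.5 kcal/mol for the methoxymethyl member; the gap is 1.5 kcal/mol, and the lower barrier is the methylcarbamoyl member's. The methylcarbamoyl member's barrier moves by +5.0 kcal/mol from B3LYP-D3(BJ)/def2-SVP to B3LYP-D3(BJ)/def2-TZVP, the methoxymethyl member's by +4.9 kcal/mol; with its sign, as the methoxymethyl member's barrier less the methylcarbamoyl member's, the gap reads +1.6 kcal/mol and then +1.5 kcal/mol: a move of 0.1 kcal/mol. Across 490 counted pairs of 505 reactions in this class, 4.1 kcal/mol is the median size of a barrier's move and 0.5 kcal/mol that of a gap's; eight of ten gaps move by 1.0 kcal/mol or less; 278 of the pairs have a gap that is called at B3LYP-D3(BJ)/def2-SVP: at B3LYP-D3(BJ)/def2-TZVP the order is kept in 234 of these, turned round in none and too close to call in 44; this pair is among those counted. If a further pair of this class is in question, carry the gap over from B3LYP-D3(BJ)/def2-SVP to B3LYP-D3(BJ)/def2-TZVP unchanged and allow 1.0 kcal/mol, which covers eight cases of ten; a single barrier is another matter: its median move, 4.1 kcal/mol, is at least twice the gap's, 0.5 kcal/mol; these numbers are on the change of level alone, not on how true either level is. Worked on this pair: a move of 0.1 kcal/mol, within the 1.0 kcal/mol that eight of ten keep; the methylcarbamoyl member has the lower barrier at B3LYP-D3(BJ)/def2-SVP and at B3LYP-D3(BJ)/def2-TZVP alike: the order holds.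

How often such an estimate holds was counted on some computed cases of the class; for further cases it may hold less often.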